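`CC(=O)/[CH:7]=[N+:8](\C)[CH2-:6].C=CC[CH:5]=[CH2:1]`

Two bonds have to be made, C7-C1 and C6-C5, and the drawing says so plainly: `CC(=O)/[CH:7]=[N+:8](\C)[CH2-:6].C=CC[CH:5]=[CH2:1]>>C=CC[C@H:5]1[CH2:6][N:8](C)[C@H:7](C(C)=O)[CH2:1]1`. The step drawn here, read from left to right, is a 1,3-dipolar cycloaddition of an azomethine ylide to an alkene. The atoms deserve a check of their own. In `CC(=O)/[CH:7]=[N+:8](\C)[CH2-:6]`, C7 bears the acetyl group, N8 bears the methyl group and the positive formal charge, and C6 is a methylene end with the negative formal charge. In `C=CC[CH:5]=[CH2:1]`, C5 bears the allyl group and C1 is a methylene end; the double bond inside the allyl group is drawn alike on both sides of the arrow. C1-C5 is the drawn double bond of the second reactant, and C1-C5 drops to a single bond, as does the C7-N8 double bond of the first. C7 is joined to C1 and C6 to C5, so a ring closes through N8. The first reactant contributes C6, N8 and C7 to that ring, the second C5 and C1. The ring of the product `C=CC[C@@H:5]1[CH2:1][C@@H:7](C(C)=O)[N:8](C)[CH2:6]1` has five members, four carbons and one nitrogen. The calculation follows the exo transition state, with the carbonyl group on C7 s-cis.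

Energies come from the calculation, and each has terms that a careful reader asks for. For what stands below, energies are given in electronic energy at B3LYP-D3(BJ)/def2-SVP in the gas phase and a barrier is counted from the complex of the two partners, unless something else is named. For the bonds, by bond order is meant the Wiberg bond order in the IAO basis, by charge the IAO charge.

Start with the two carbon pairs that must meet, C7 with C1 and C6 with C5: how long are these contacts on the climb? 26% into the stretch of the path in which the bonds change, the electronic energy at B3LYP-D3(BJ)/def2-SVP in the gas phase stands at 4.7 kcal/mol above the complex of the two partners; C7-C1 is 2.57 Å long (bond order 0.16), C6-C5 is 2.46 Å long (0.19). Now the saddle point, tested like everything else: where does the transition state lie? The transition state is reached at 39% of the stretch of the path in which the bonds change. And what does reaching it cost? In the calculation the climb comes out as a 5.7 kcal/mol barrier in electronic energy above the complex of the two partners at B3LYP-D3(BJ)/def2-SVP in the gas phase. Beside it stands a 7.9 kcal/mol barrier in electronic energy above the complex of the two partners at ωB97M-V/def2-TZVP//B3LYP-D3(BJ)/def2-SVP in the gas phase. How far have the changing bonds come at that saddle point? Judged by how far the bond changes have come at the transition state, 28% on average (under 40% early, over 60% late), the transition state is early; the per cent of the stretch says where it lies on the way, which is another measure. The path runs in one stage.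

Look again at the same two contacts, C7-C1 and C6-C5: what lengths and bond orders stand at the next point on the path? 50% into the stretch of the path in which the bonds change, the electronic energy at B3LYP-D3(BJ)/def2-SVP in the gas phase stands at 4.1 kcal/mol above the complex of the two partners; C7-C1 is 2.33 Å long (bond order 0.39), C6-C5 is 2.13 Å long (0.50). The point at 50% of that stretch is not the path's end: its energy stands 47.4 kcal/mol above the minimum at the product end of the path. The calculation gives a reaction energy that comes to -43.3 kcal/mol in electronic energy between the minima at the two ends of the path at B3LYP-D3(BJ)/def2-SVP in the gas phase. This step's reaction energy is better taken from ωB97M-V/def2-TZVP, which on the same geometries gives -51.9 kcal/mol.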